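Here is the molecule: `[c:6]1(ccc[cH:11][c:12]1-[c:9]1[c:8]([C@H:2]2Oc3c(ccc([OH:1])c3)C(C2)=O)ccc[cH:7]1)[C@@H:4]1CC(=O)c2ccc([OH:5])cc2O1`. Begin at the hydroxyl oxygen O1, on the benzene ring of a chromanone unit, where a six-membered ring holding a ketone and a ring oxygen is fused to that benzene. Follow this ring round to the saturated carbon bearing H2, which is attached to C8 of a further benzene ring. C9 sits next door on that ring, and from it the moving part, C9-C12, leads across to a third benzene ring. There C6 carries the saturated carbon bearing H4, the entry to a second chromanone unit that ends in the hydroxyl hydrogen H5. No bond forms or breaks: this is the passage of two joined aromatic rings through one plane. Around C9-C12, C8 bears a branched alkyl carbon, C7 bears a hydrogen, C6 bears a branched alkyl carbon and C11 bears a hydrogen. Both geometries and energies come from OrbMol v2 (a neural network potential). At the top C8 faces C11 and C7 faces C6. A second flat form, C8 beside C6, was left out.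

The forecaster saw a large group beside the bond on each ring and took the passage with those groups on opposite sides as the easier one, since they never met each other. Even so, it judged that each branched carbon stayed pressed against an aryl hydrogen, leaving severe contacts on both edges. It reasoned that each branched carbon could turn its own hydrogen, H2 or H4, towards the opposite ring and hold its oxygen and methylene out of the plane, which put the barrier somewhat above that of a biaryl with a methyl group beside the bond on each ring. It pictured the central bond stretching and the rings bowing and splaying outward at the top. It gave the start some attraction between the bicyclic arms, partly lost in the passage, which added a little, and it gave the distant hydroxyl groups almost no part. For the resting shape it chose rings well turned from each other, near perpendicular but slightly closed.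

Gas-phase electronic energy is meant, counted from the starting form. The molecule needs a climb of 31.0 kcal/mol to the saddle point. One initial conformer underlies the barrier. For the barrier the forecast stood at 22.0 kcal/mol, 9.0 kcal/mol too low. The same saddle asks 24.8 kcal/mol for the reverse step, and the end lies 6.2 kcal/mol above the start. At the top the twist of one ring against the other comes to 4°; it is about 75° at the outset and about 70° at the finish. The guess for the twist at the start, 72°, lay about 3° too narrow. At the top the torsion angle C8-C9-C12-C6 comes to 174°.

Now take the two edges of the ring pair at the saddle. Where C8 passes C11, H2···H11 closes to 1.63 Å at the top, and on the edge where C7 faces C6, the closest contact at the top is H7···H4 at 1.67 Å. The forecast pictured a stretched central bond. C9-C12 moves from 1.49 Å at the outset to 1.53 Å at the top and to 1.49 Å at the finish. The angle C9-C12-C11 keeps the value 119° from start to end. The forecast set the hydroxyl ends aside, and they repay a second look. H5···O1 is 16.7 Å at the top, against 2.0 Å at the outset and 16.3 Å at the finish. One last note on where these numbers come from. The potential was trained to match ωB97M-V/def2-TZVPD.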